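How high is the barrier for this step? Turn to the drawing before you answer, which shows a ruthenium hydride complex beside its ketone partner. `CC(C)[C:5](CC[C@@H]1CC(=O)C[C@@H]2C(C)(C)[C@H](O)CC[C@@]12C)=[O:4].[RuH:3]<-1<-2<-3<-4<-56(<-[NH2:6]CC[N]6S(c6ccc(C)cc6)(=O)=O)<-[cH]6[c]1(C(C)C)[cH]2[cH]5[c]3(C)[cH]46>>CC(C)[C@H:5](CC[C@@H]1CC(=O)C[C@@H]2C(C)(C)[C@H](O)CC[C@@]12C)[OH:4].[Ru:3]1<-2<-3<-4<-5<-6([N](CC[NH:6]1)S(=O)(=O)c1ccc(C)cc1)<-[c]1(C(C)C)[cH]2[cH]6[c]5([cH]4[cH]31)C`. In kind, the step is a transfer of two hydrogens, one from ruthenium and one from nitrogen, to a carbonyl group. The carbonyl in play is O4-C5, where C5 carries an isopropyl group and a chain that ends at a fused pair of six-membered rings bearing a further ketone and a hydroxyl group. OrbMol v2 (a neural network potential) produced both geometries and energies. Arrows in the drawing mark ligand atoms that lend electrons to the metal, and neighbouring carbons with arrows are held side-on as one unit. What sits on the metal? The ligands on Ru3 at the start include cymene and a tosylated ethylenediamine. Ru3 also holds H3, and H6 sits on N6, the amine nitrogen of that diamine. As the drawing has it, C5-H3 and O4-H6 form, and Ru3-H3 and N6-H6 break. The two drawn molecules make up a single complex at the start and at the end.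

The forecaster had the structures, the type of step, the method and a remark on the start, and no number. The forecaster judged the hydride electron rich, with the cymene ring and the chelate pushing density onto ruthenium, and it reasoned that coordination and the tosyl group acidified the proton on N6. It expected both hydrogens to move in one concerted but asynchronous step through a six-membered ring, with H3 reaching C5 well ahead of H6. It judged the plain dialkyl ketone a poor hydride acceptor, with no aryl ring to help and the isopropyl group crowding C5, yet it reasoned that the hydride shift stayed easy in the gas phase. It expected the new carbon-hydrogen and oxygen-hydrogen bonds to be offset by the metal's loss of its hydride, with the alcohol still hydrogen-bonded to the amido nitrogen, and it judged the step slightly uphill. From that balance and the unactivated ketone, it reasoned that the saddle point came somewhat late in hydride transfer.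

Now turn to the calculation. OrbMol v2 was fitted to ωB97M-V/def2-TZVPD, and a small network taught at this level on similar steps corrected the electronic energies. Electronic energies contain no zero-point energy, while a hydrogen moves in this step. Energies are gas-phase electronic energy, counted from the starting form. The calculation gives a 20.8 kcal/mol barrier. The start is one located arrangement of the partners, in one conformer, which need not be the lowest. For the barrier the guess came to 10.0 kcal/mol, 10.8 kcal/mol too low. And where does the step end? Counted from the start, the final form is 5.0 kcal/mol higher. The guess for the end minus the start, 3.0 kcal/mol, lay 2.0 kcal/mol too low.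

What does the transition state look like? At the saddle point the hydride lies nearer to carbon than to the metal but still bridges both, and the proton is on the move. C5-H3 is 1.24 Å in the transition state, and Ru3-H3 is 1.94 Å at the saddle point. The guess for C5-H3 in the transition structure, 1.45 Å, turned out 0.21 Å too long. The guess for Ru3-H3 at the transition state, 1.72 Å, ended up 0.22 Å too short. O4-H6 is 1.36 Å at the transition state, and N6-H6 reads 1.15 Å at the transition state. At the saddle point O4-C5 is 1.33 Å, and at the saddle point Ru3-N6 measures 2.09 Å. The angle Ru3-H3-C5 measures 145° in the transition state, and at the saddle point the angle N6-H6-O4 comes to 166°. No bond lengths are given for the start and the end, as too few were checked. Is one saddle point the whole story? A stop on the way, at an ion pair in which only the hydride has moved, is not ruled out by this method, and it would mean a second saddle point.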